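Let us look at what sits on the reacting atoms in `N#Cc1cccc([C:4]#[N+:7][O-:5])c1.COC[C:2]#[CH:1]>>COC[c:2]1[c:4](-c2cccc(C#N)c2)[n:7][o:5][cH:1]1`. C4 is the carbon end of the nitrile oxide: it is bonded to N7 and carries an aryl ring with a cyano group in the meta position. O5 is the other end of that unit, attached to N7. On the alkyne, C2 carries the methoxymethyl group and C1 carries a hydrogen. On the right of the arrow, C4-C2 forms and O5-C1 forms, and these two new bonds close a five-membered ring of C1, C2, C4, N7 and O5. As drawn, the methoxymethyl group and the aryl ring end up on neighbouring ring carbons.

The step drawn here, read from left to right, is a 1,3-dipolar cycloaddition of a nitrile oxide to an alkyne.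

From the structures one would expect this orientation to be somewhat harder than the opposite one. The forecaster reasoned that the cyano group would pull electron density from the dipole and help its interaction with the alkyne. The forecaster judged that the methoxymethyl group would polarise the triple bond only weakly. The forecaster also argued that turning a triple bond and a high-energy nitrile oxide into the product ring should be strongly downhill.

Now we need to agree on how to count: unless the sentence names something else, read every energy as electronic energy at ωB97M-V/def2-TZVP on geometries from B3LYP-D3(BJ)/def2-SVP in the gas phase and every barrier as measured from the separated molecules.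

Let us take the climb first. The calculation gives a 13.5 kcal/mol barrier above the separated molecules, in electronic energy at ωB97M-V/def2-TZVP//B3LYP-D3(BJ)/def2-SVP in the gas phase. The blind forecast of 13.0 kcal/mol for the barrier in electronic energy above the separated molecules at ωB97M-V/def2-TZVP//B3LYP-D3(BJ)/def2-SVP in the gas phase came out 0.5 kcal/mol too low, which counts as a hit.

Where do we start the count? The partners also form a complex at the reactant end of the path, and starting from that minimum we get a 20.9 kcal/mol barrier above the complex of the two partners, in electronic energy at ωB97M-V/def2-TZVP//B3LYP-D3(BJ)/def2-SVP in the gas phase. Now the distance between our two zeros. Counted from the complex of the two partners the barrier in electronic energy at B3LYP-D3(BJ)/def2-SVP in the gas phase is 9.9 kcal/mol higher than counted from the separated molecules. The depth of the complex is no sharp number here: in a double-zeta basis close partners borrow each other's basis functions, and that lowers both the complex and the transition state by a few kcal/mol against the separated molecules.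

Next we keep the structures and change the method. One set of structures, the saddle point and the minima on both sides as optimised at B3LYP-D3(BJ)/def2-SVP, gives a barrier in electronic energy above the separated molecules in the gas phase of 9.1 kcal/mol at B3LYP-D3(BJ)/def2-SVP, 16.3 kcal/mol at B3LYP/6-31G(d), 12.5 kcal/mol at B3LYP-D3(BJ)/def2-TZVP and 13.5 kcal/mol at ωB97M-V/def2-TZVP. Taking the basis and the dispersion term in turn, in electronic energy in the gas phase, the change from B3LYP-D3(BJ)/def2-SVP to B3LYP/6-31G(d)//B3LYP-D3(BJ)/def2-SVP raises the barrier, counted from the separated molecules, by 7.2 kcal/mol. Likewise, in electronic energy in the gas phase, the change from B3LYP-D3(BJ)/def2-SVP to B3LYP-D3(BJ)/def2-TZVP//B3LYP-D3(BJ)/def2-SVP raises the barrier, counted from the separated molecules, by 3.4 kcal/mol.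

So where does the step lead? The path delivers a -79.6 kcal/mol reaction energy between the minima at the two ends of the path, in electronic energy at ωB97M-V/def2-TZVP//B3LYP-D3(BJ)/def2-SVP in the gas phase. The same path shows a -74.8 kcal/mol reaction energy between the minima at the two ends of the path, in electronic energy at B3LYP-D3(BJ)/def2-SVP in the gas phase. The two sides show a -86.9 kcal/mol reaction energy between the separate, relaxed molecules of the two sides, in electronic energy at ωB97M-V/def2-TZVP//B3LYP-D3(BJ)/def2-SVP in the gas phase. The blind forecast of -63.0 kcal/mol for the reaction energy in electronic energy between the separate, relaxed molecules of the two sides at ωB97M-V/def2-TZVP//B3LYP-D3(BJ)/def2-SVP in the gas phase came out 23.9 kcal/mol too high.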